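`CC(=O)O/[CH:1]=[CH:5]/[CH:7]=[CH2:9].C[C:6](c1ccco1)=[S:2]`

The bonds to be made, C1-C6 and C9-S2, and the double bonds to be given up, C1-C5, C7-C9 and C6-S2, stand in this reaction: `CC(=O)O/[CH:1]=[CH:5]/[CH:7]=[CH2:9].C[C:6](c1ccco1)=[S:2]>>CC(=O)O[C@@H:1]1[CH:5]=[CH:7][CH2:9][S:2][C@@:6]1(C)c1ccco1`. The step drawn here, read from left to right, is a hetero-Diels-Alder reaction of a diene with a thiocarbonyl compound.

The diene is an open chain of four carbons, C1, C5, C7 and C9, with double bonds at C1-C5 and C7-C9 and a single bond at C5-C7 between them. C9 is a methylene end, and C1 carries the oxygen of an acetoxy group. The C1-C5 double bond is drawn with the E geometry, which places that oxygen and C7 on opposite sides of it. The other molecule is the thiocarbonyl compound, with its carbon-sulfur double bond at C6-S2. C6 bears a methyl group and a furan ring, attached through the ring carbon next to the furan oxygen. The product side holds one molecule. The new bond C1-C6 joins one end of the diene to the thiocarbonyl carbon, and the new bond C9-S2 joins the other end of the diene to sulfur. C1-C5, C7-C9 and C6-S2 each drop to a single bond, and C5-C7 rises to a double bond. The product contains a ring of six atoms, five carbons and one sulfur. C1 and C6 are neighbours in that ring, both are stereocentres, and the product is drawn with one defined configuration at each.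

Everything here is at B3LYP-D3(BJ)/def2-SVP in the gas phase, the geometries and harmonic frequencies too; for both reaction energies the reactant side's energy is taken off the product side's: a difference between the separate, relaxed molecules of the two sides; throughout this class two molecules become one; free energies are for ideal gases at 298.15 K, each species at 1 atm; the entropy term of a correction is minus that temperature times the change of entropy, so a loss of entropy gives it a plus sign. This step's reaction energy: -29.0 kcal/mol in electronic energy, -10.4 kcal/mol in free energy; the correction is +18.6 kcal/mol. Two molecules end as one, so free motion has turned into vibration: the entropy term alone comes to +15.7 kcal/mol; beside the entropy term stands +2.9 kcal/mol of zero-point energy and thermal enthalpy. For the 30,148 computed steps of whatever class in which two molecules become one, the largest with 28 non-hydrogen atoms, the middle one of the corrections is +18.1 kcal/mol; four in five stay between +16.0 kcal/mol and +19.8 kcal/mol; for a similar step of a class not counted here the rule by the count of molecules says: add 18.1 kcal/mol to its electronic reaction energy; margin 2.1 kcal/mol. That margin comes from the classes counted, most of them cycloadditions, and does not hold for every class: many steps that join two molecules add only about 15 kcal/mol. In this class by itself 160 steps are counted: a median correction of +17.9 kcal/mol, with four in five from +16.9 kcal/mol to +18.9 kcal/mol; this step's own correction lies inside that range. On a further step of the class the estimate of the reaction energy in free energy is its electronic reaction energy plus 17.9 kcal/mol, with a margin of 1.0 kcal/mol, which is that range's greatest distance from the median and holds at least four in five of the counted corrections; the margins told here describe the correction's spread, not the reaction energy's accuracy. The rule by the count of molecules, worked on this step, gives -10.9 kcal/mol where the calculation has -10.4 kcal/mol: 0.5 kcal/mol apart, inside that rule's margin of 2.1 kcal/mol. With the class's median instead, -29.0 kcal/mol plus 17.9 kcal/mol makes -11.1 kcal/mol, 0.7 kcal/mol away from the computed -10.4 kcal/mol, inside the class's margin of 1.0 kcal/mol; of the two the rule by the count of molecules lands nearer.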